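`C#C[C:5](=O)[NH:1][CH2:3][C:8]#C`

At the transition state of this step, the reacting atoms C3, N1, C5 and C8 form a ring of four atoms, and every bond change lies within that ring: `C#C[C:5](=O)[NH:1][CH2:3][C:8]#C>>[NH:1]=[CH2:3].C#C[C:5](=O)[C:8]#C`. The steps of one class all share one pattern of changing bonds between the same elements; in this step a carbon-carbon bond forms, a carbon-carbon bond breaks, a carbon-nitrogen bond breaks and a carbon-nitrogen single bond becomes a double bond; the members are steps that start from one molecule, taken from two public data sets and computed anew. Membership goes by the changing bonds and by which of them share an atom, not by what else the molecule bears; the largest member has 10 non-hydrogen atoms. The reactant is a secondary amide with a carbon-carbon triple bond at each end of its chain. C5 is the carbonyl carbon: it carries the oxygen, an ethynyl group and a single bond to N1. N1 bears one hydrogen and links C5 to C3. C3 is a methylene carbon, and its remaining bond goes to C8. C8 is the attached carbon of a second ethynyl group, whose triple bond ends in a carbon with one hydrogen. Between the carbonyl carbon and this alkyne carbon, the C5-C8 bond forms. C3-C8 breaks and N1-C5 breaks in the same step, and C3-N1 rises to a double bond. The single reactant molecule gives two product molecules. One is a ketone in which C5 now bears the oxygen and two ethynyl groups. The other is methanimine, with C3 as a methylene end double-bonded to N1, which bears one hydrogen. Measured from the minimum at the reactant end of the path, the two barriers share one level, B3LYP-D3(BJ)/def2-SVP in the gas phase, which also gave geometries and harmonic frequencies; in this class one molecule passes through the saddle point. No vibration is ever at rest; what all of them keep at absolute zero is the zero-point energy, and its change enters the barrier. In electronic energy the barrier is 91.7 kcal/mol, with zero-point energy 88.7 kcal/mol: this step's correction comes to -3.0 kcal/mol. In the 151 steps counted for this class the median correction is -3.2 kcal/mol, four in five from -4.2 kcal/mol to -2.4 kcal/mol; this step's correction lies inside that range. With only the electronic barrier of a further step in hand: take off 3.2 kcal/mol, keep 1.0 kcal/mol as margin; at least four of five counted steps lay inside. Here: 88.5 kcal/mol with the median correction, 88.7 kcal/mol by the calculation: 0.2 kcal/mol apart, inside the margin.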